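We start with the bonds that have to be made and broken, and for that we write the step on the board: `COC[c:8]1o[cH:5][cH:7][cH:3]1.C[N:4]=[O:1]>>COC[C@@:8]12O[C@@H:5]([CH:7]=[CH:3]1)[O:1][N:4]2C`. Reading the labels, C8-N4 forms and C5-O1 forms. No bond breaks as drawn. N4-O1 drops to a single bond, C8-C3 drops to a single bond, C7-C5 drops to a single bond, and C3-C7 rises to a double bond. As drawn, from left to right, this step is a hetero-Diels-Alder reaction of a diene with a heterodienophile.

C8 carries the methoxymethyl group and C5 carries a hydrogen. The ring oxygen stays bonded to both of them and bridges a six-membered ring made of C8, N4, O1, C5, C7 and C3. N4 keeps its methyl group.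

We have one saddle point between these two sides. The calculation optimised it and the minima on both sides at B3LYP-D3(BJ)/def2-SVP, in the gas phase. This saddle point is endo, with methyl as the reference group, and its reacting atoms form a ring of six atoms. Every other level we look at is a single point on those geometries. So how high is the barrier at the geometry's own level? What number does each other level give? And how far apart do those numbers stand?

One convention for the whole board: barriers are counted from the separated molecules; unless something else is named they are given in electronic energy, in the gas phase, at B3LYP-D3(BJ)/def2-SVP. The climb to the saddle point comes out as an 11.3 kcal/mol barrier in electronic energy above the separated molecules at B3LYP-D3(BJ)/def2-SVP in the gas phase. We hold the structures and go through the other levels one after another. The first single point carries an 18.3 kcal/mol barrier in electronic energy above the separated molecules at B3LYP/def2-SVP//B3LYP-D3(BJ)/def2-SVP in the gas phase. The second has the dispersion term back on and another basis set, and there we read an 11.2 kcal/mol barrier in electronic energy above the separated molecules at B3LYP-D3(BJ)/6-31G(d)//B3LYP-D3(BJ)/def2-SVP in the gas phase. Another functional on that basis set brings a 13.6 kcal/mol barrier in electronic energy above the separated molecules at M06-2X/6-31G(d)//B3LYP-D3(BJ)/def2-SVP in the gas phase. The fourth single point has a 16.6 kcal/mol barrier in electronic energy above the separated molecules at ωB97X-D/6-311+G(d,p)//B3LYP-D3(BJ)/def2-SVP in the gas phase.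

Now the reaction energies. For the optimised minima the calculation has a -5.2 kcal/mol reaction energy in electronic energy between the separate, relaxed molecules of the two sides at B3LYP-D3(BJ)/def2-SVP in the gas phase. In the same order of levels, the first single point carries a 1.1 kcal/mol reaction energy in electronic energy between the separate, relaxed molecules of the two sides at B3LYP/def2-SVP//B3LYP-D3(BJ)/def2-SVP in the gas phase. The second comes to a -5.8 kcal/mol reaction energy in electronic energy between the separate, relaxed molecules of the two sides at B3LYP-D3(BJ)/6-31G(d)//B3LYP-D3(BJ)/def2-SVP in the gas phase. The third has a -11.0 kcal/mol reaction energy in electronic energy between the separate, relaxed molecules of the two sides at M06-2X/6-31G(d)//B3LYP-D3(BJ)/def2-SVP in the gas phase, and the fourth has a -4.4 kcal/mol reaction energy in electronic energy between the separate, relaxed molecules of the two sides at ωB97X-D/6-311+G(d,p)//B3LYP-D3(BJ)/def2-SVP in the gas phase.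

How far does each barrier stand from the one we began with? We take the shifts in the same order. The dispersion term has its own line on the board: at B3LYP-D3(BJ)/def2-SVP, in electronic energy, the D3(BJ) dispersion term lowers the barrier, counted from the separated molecules, by 7.0 kcal/mol. For the change of basis set, going from B3LYP-D3(BJ)/def2-SVP to B3LYP-D3(BJ)/6-31G(d)//B3LYP-D3(BJ)/def2-SVP, in electronic energy in the gas phase, moves the barrier, counted from the separated molecules, by 0.2 kcal/mol, which counts as about the same. Then for the third single point, going from B3LYP-D3(BJ)/def2-SVP to M06-2X/6-31G(d)//B3LYP-D3(BJ)/def2-SVP, in electronic energy in the gas phase, raises the barrier, counted from the separated molecules, by 2.3 kcal/mol. And for the fourth, going from B3LYP-D3(BJ)/def2-SVP to ωB97X-D/6-311+G(d,p)//B3LYP-D3(BJ)/def2-SVP, in electronic energy in the gas phase, raises the barrier, counted from the separated molecules, by 5.2 kcal/mol.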